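In `C[C:9](C)=[N+:3](C1OCCO1)[BH3-:1]>>C[CH:9](C)[N:3](C1OCCO1)[BH2:1]`, the bond H1-C9 has to be made and the bond B1-H1 has to be broken. The step drawn here, read from left to right, is a hydride shift from boron to carbon in the Lewis adduct of a borane and an imine. The step starts from the Lewis adduct of the borane and the imine, and the B-N bond stays; the saddle point and the path are computed here for that adduct alone, in the gas phase.

What does the reactant carry at its reacting atoms? In `[BH3-:1][N+:3](=[C:9](C)C)C1OCCO1`, the nitrogen N3 has three partners: the boron B1, the carbon C9 through a double bond, and a ring carbon through a single bond. N3 bears a positive formal charge and B1 a negative one. B1 carries three hydrogens, H1 among them, and C9 carries two methyl groups.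

What is the ring on N3? It has five members: the carbon bonded to N3, two oxygens bonded to that carbon, and two methylene carbons that link the oxygens. The carbon bonded to N3 carries one hydrogen.

What does the product look like? In `[BH2:1][N:3]([CH:9](C)C)C1OCCO1`, the former H1 stands on C9 beside the two methyl groups, and C9-N3 drops to a single bond. B1 carries two hydrogens, and as drawn neither B1 nor N3 bears a formal charge.

No structure was relaxed in a solvent model: each such model acts on the gas-phase geometries as they are; barriers are heights above the reactant at its lowest located minimum; barriers are told in electronic energy, at B3LYP-D3(BJ)/def2-SVP. This step's barrier stands at 22.5 kcal/mol in the gas phase and at 24.6 kcal/mol in a conductor-like polarizable continuum model of acetonitrile; the shift with the change of medium is +2.1 kcal/mol. Taking the 108 counted steps of the class together, a median shift of +2.7 kcal/mol is found, and a span of +1.9 kcal/mol to +3.3 kcal/mol for eight of ten; this step belongs to those counted and lies within that span. When a further step of the class is taken up, add 2.7 kcal/mol to its barrier in the gas phase to estimate the one in the conductor-like model of acetonitrile, in most cases within 0.8 kcal/mol, the farthest that the span runs from its median; the margin is on the shift alone, not on how true the continuum model is. For the step at hand, 22.5 kcal/mol plus 2.7 kcal/mol gives 25.2 kcal/mol, and the calculation in the conductor-like model of acetonitrile has 24.6 kcal/mol; the two lie 0.6 kcal/mol apart, inside the margin; had nothing been added, 2.1 kcal/mol would lie between the two.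

How often such an estimate holds was counted on some computed cases of the class; for further cases it may hold less often.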